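The bonds to be made and broken can be read straight from the labelled drawing: `FC(F)[C:3]#[N+:6][S-:8].CS[CH:2]=[CH2:7]>>CS[C@@H:2]1[S:8][N:6]=[C:3](C(F)F)[CH2:7]1`. The step drawn here, read from left to right, is a 1,3-dipolar cycloaddition of a nitrile sulfide to an alkene.

C3-C7 and S8-C2 are the two bonds to be made, and no bond has to be broken outright. Two others change: C3-N6 drops from a triple to a double bond, and C7-C2 drops to a single bond.

The first molecule, `FC(F)[C:3]#[N+:6][S-:8]`, is a chain of three atoms, C3, N6 and S8. C3 is joined to N6 by a triple bond, and N6 is joined to S8 by a single bond. As drawn, N6 carries a formal plus charge and S8 a formal minus charge. C3 bears one substituent, a difluoromethyl group, whose carbon holds two fluorines and one hydrogen. S8 bears nothing beyond N6.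

The second molecule, `[CH2:7]=[CH:2]SC`, is methyl vinyl sulfide, and its double bond joins C2 and C7. C2 bears one hydrogen and a methylsulfanyl group, attached through its sulfur. C7 is a methylene end with two hydrogens. The sulfur of the methylsulfanyl group is a different atom from S8, and none of its bonds appears among those that change.

The two ends of the chain meet the two alkene carbons: C3 bonds to the methylene end C7, and S8 bonds to C2, the carbon with the substituent.

The product, `CS[C@H:2]1[CH2:7][C:3](C(F)F)=[N:6][S:8]1`, has a new five-membered ring and no formal charges. In it, C2 is a stereocentre that keeps its methylsulfanyl group, and C3 keeps its difluoromethyl group.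

On geometries from B3LYP-D3(BJ)/def2-SVP throughout: electronic energies in the gas phase, with barriers from the complex of the two partners. Counted from the separated molecules this step's barrier at B3LYP/def2-SVP is 2.7 kcal/mol: the two first bind to a complex 1.9 kcal/mol below them, and it is from that complex that the climb to the saddle point starts; so the barriers here count from it. The depth of the complex is no sharp number here: in a double-zeta basis close partners borrow each other's basis functions, and that lowers both the complex and the transition state by a few kcal/mol against the separated molecules. Between B3LYP/def2-SVP and B3LYP-D3(BJ)/def2-SVP this step's barrier moves by -1.1 kcal/mol: from 4.6 kcal/mol to 3.5 kcal/mol. Eight of ten of the 667 steps of its class computed alike show a move between -3.8 kcal/mol and -1.2 kcal/mol, with a median of -2.7 kcal/mol: this step lies over the upper end of that span. Add the class's median to a barrier at B3LYP/def2-SVP: in eight of ten or more of these steps the sum lay within 1.5 kcal/mol of the barrier at B3LYP-D3(BJ)/def2-SVP; on a next step of the class allow for as much. For this step the sum did not come within the allowance: 1.9 kcal/mol, 1.6 kcal/mol from its barrier at B3LYP-D3(BJ)/def2-SVP; taken as it is, the barrier at B3LYP/def2-SVP misses that at B3LYP-D3(BJ)/def2-SVP by 1.1 kcal/mol; this step is one of the 667 steps counted.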